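The forecaster had the structures, the bonds that change, the level and the medium in front of it, and it had no number from the calculation. The step on the table was `c1ccc([NH2+:4][BH3-:7])cc1.C[CH:8]=[O:9]>>c1ccc([NH:4][BH2:7])cc1.C[CH2:8][OH:9]`. The step drawn here, read from left to right, is a transfer of two hydrogens from an amine borane to a carbonyl group. Partner A is `[BH3-:7][NH2+:4]c1ccccc1`, which bears N4, H7, H4 and B7, and partner B is `C[CH:8]=[O:9]`, which bears C8 and O9.

Start with the drawing. In partner A a phenyl group stands on N4, and N4 also carries H4 and a bond to B7. N4 bears a formal plus charge and B7 a formal minus charge. B7 carries three hydrogens, and one of them is H7. In partner B, C8 carries a methyl group and one hydrogen, and it is doubly bonded to O9. Two bonds break, H4-N4 and B7-H7. Two bonds form, H7-C8 and H4-O9. C8-O9 drops to a single bond, so partner B ends up as an alcohol. N4 and B7 stay joined, and each of them has one hydrogen fewer on the right-hand side.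

The forecaster reasoned that the phenyl group on N4 would ease delivery of H4 to O9 and would also drain hydride character from B7-H7. It reasoned that the methyl group on C8 would make partner B a weaker hydride acceptor. The forecaster judged that these effects would roughly offset, and it guessed a figure for the barrier from that balance. The forecaster reasoned that the hydride half would run ahead of the proton half because H7 would have to build the new bond to C8. It expected B7-H7 to be clearly stretched and H7-C8 to be still fairly long. The forecaster reasoned that swapping two weak polar bonds for strong new ones at C8 and O9 should release plenty of energy. It expected the transfer to be well underway at the top of the climb, and it concluded that the transition state would be central.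

Now the calculation. For the energies, the level is ωB97M-V/def2-TZVP//B3LYP-D3(BJ)/def2-SVP in the gas phase and the energies are given in electronic energy, unless something else is named; a barrier is counted from the separated molecules. The path runs in one stage, and the saddle point on it has a single imaginary frequency of 779i cm-1. How high is the climb? With the saddle point and the minima on both sides kept as optimised at B3LYP-D3(BJ)/def2-SVP, the barrier in electronic energy above the separated molecules in the gas phase comes to 2.2 kcal/mol at B3LYP-D3(BJ)/def2-TZVP, 3.0 kcal/mol at M06-2X/def2-TZVP and 4.9 kcal/mol at ωB97M-V/def2-TZVP. The blind forecast of 17.0 kcal/mol for the barrier in electronic energy above the separated molecules at ωB97M-V/def2-TZVP//B3LYP-D3(BJ)/def2-SVP in the gas phase came out 12.1 kcal/mol too high. Between the two ends of the step lies a -24.9 kcal/mol reaction energy in electronic energy between the separate, relaxed molecules of the two sides at ωB97M-V/def2-TZVP//B3LYP-D3(BJ)/def2-SVP in the gas phase.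

What does the saddle point ask of each molecule? Each partner has to change its shape to get there, and the electronic distortion energy of partner B at B3LYP-D3(BJ)/def2-SVP in the gas phase, 14.5 kcal/mol, is smaller than that of partner A, 19.9 kcal/mol. Set against that cost stands an electronic interaction energy of -36.7 kcal/mol between the two distorted partners at the transition state at B3LYP-D3(BJ)/def2-SVP in the gas phase.

Next come the bonds themselves. By bond order is meant the Wiberg bond order in the IAO basis, by charge the IAO charge, at B3LYP-D3(BJ)/def2-SVP. Electrons move between the partners on the way up: partner A has given up 0.25 e of charge at the transition state, and partner B has taken up 0.25 e of charge at the transition state.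

Take the new bond at carbon. It ends up as H7-C8 measuring 1.11 Å at the product end of the path, and the saddle point has H7-C8 measuring 1.40 Å at the transition state. The forecast of 1.45 Å for H7-C8 came out 0.05 Å too long, which counts as a hit.

On the boron side, the starting material has B7-H7 measuring 1.22 Å at the reactant end of the path, and the optimised saddle point has B7-H7 measuring 1.36 Å at the transition state. The forecast of 1.36 Å for B7-H7 came out exactly right, which counts as a hit.

The other hydrogen, H4, has two lengths to read at the saddle point: H4-N4 measuring 1.15 Å and H4-O9 measuring 1.36 Å. In bond order, the bond order of H4-N4 at the transition state, 0.59, is larger than that of B7-H7, 0.53, and the bond order of H7-C8 at the transition state, 0.41, is larger than that of H4-O9, 0.30.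

How far has each bond travelled by then? B7-H7 has made 47% of its change in bond order at the transition state, and H7-C8 has made 44% of its change in bond order. For the hydrogen going to oxygen, H4-O9 has made 29% of its change in bond order, and H4-N4 has made 29% of its change in bond order. Over all four, the four forming and breaking bonds have made 37% of their change in bond order on average. The blind forecast that the transition state would be central does not hold: the transition state is early.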